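As drawn in `[H]/[N:5]=[CH:9]/[C:2](C)=[CH:7]/N.O[CH3:6]>>C/[C:2]([CH:7](N)[CH2:6]O)=[CH:9]/[NH2:5]`, an amino group sits on C7, a methyl group sits on C2, a single hydrogen sits on N5, and a hydroxyl group sits on C6. A carbon-carbon bond forms, a hydrogen-nitrogen bond forms, a carbon-hydrogen bond breaks, a carbon-carbon single bond becomes a double bond, a carbon-carbon double bond becomes a single bond and a carbon-nitrogen double bond becomes a single bond: this step and the other members of its class, steps that start from two molecules, taken from a public data set and computed anew, share this pattern of bonds. The class takes in which changing bonds share an atom and leaves out all else in a structure; in size the members go up to 9 non-hydrogen atoms. One molecule is an open chain: N5 is double-bonded to C9, C9 is joined by a single bond to C2, and C2 is double-bonded to C7. The other molecule is methanol, with C6 carrying the hydroxyl group and three hydrogens, one of them H6. In this step C6-H6 breaks and H6 passes to N5, where the new bond N5-H6 forms. C6 also gains a new partner in the chain: C6-C7 forms. Within the chain, C9-N5 drops to a single bond, C2-C7 drops to a single bond, and C9-C2 rises to a double bond. At the saddle point the reacting atoms form a ring of six atoms: C6, C7, C2, C9, N5 and H6. In the product, C7 is a saturated carbon bearing the hydroxymethyl group, its amino group and one hydrogen, and N5 is an amino nitrogen with two hydrogens, attached to C9. On geometries from B3LYP-D3(BJ)/def2-SVP throughout: electronic energies in the gas phase, with barriers from the separated molecules. This step's barrier is 42.0 kcal/mol at M06-2X/def2-TZVP and 42.6 kcal/mol at ωB97M-V/def2-TZVP: it moves by +0.6 kcal/mol. Eight of ten of the 51 steps of its class computed alike show a move between -0.1 kcal/mol and +1.1 kcal/mol, with a median of +0.7 kcal/mol: this step lies inside that span. A median move of +0.7 kcal/mol is less than the scatter around it: the allowance counts for more than the median; for a next step computed alike expect the barrier at ωB97M-V/def2-TZVP within 0.8 kcal/mol of its barrier at M06-2X/def2-TZVP plus the class's median: the sum lay that near in eight of ten or more of the steps counted. Left as it stands, this step's 42.0 kcal/mol at M06-2X/def2-TZVP lies 0.6 kcal/mol from its barrier at ωB97M-V/def2-TZVP; adding the median gives 42.7 kcal/mol and leaves 0.1 kcal/mol: within the allowance. The 51 steps counted include this step.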